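How do the bonds change when this pyrone ring, with its ester group, meets the alkyne, and how high is the climb?

Start with the drawing, `COC(=O)[c:9]1oc(=O)[cH:5][cH:6][cH:4]1.OC[C:8]#[CH:7]>>COC(=O)[C@@:9]12OC(=O)[C@@H:5]([CH:6]=[CH:4]1)[C:8](CO)=[CH:7]2`, and with the groups on the reacting atoms. In the ring, C9 carries the ester group and is bonded to the ring oxygen. C5, at the other end of the reacting stretch, stands next to the lactone carbonyl carbon, and C4 and C6 lie between these two ends. On the alkyne, C8 carries the hydroxymethyl group and C7 is the terminal carbon. Two bonds form, C5-C8 and C9-C7, and they join the two ring ends through a new bridge. In the drawn structures, C5-C6 and C4-C9 drop to a single bond, C6-C4 rises to a double bond, and C8-C7, a triple bond on the left, becomes a double bond.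

The step drawn here, read from left to right, is a Diels-Alder reaction of a 2-pyrone with an alkyne.

From the structures one would expect both bonds to form in a single stage, with no intermediate. The forecaster reasoned that the lactone carbonyl and the ester group would make the pyrone the electrophilic partner. It reasoned that C9 would be the most electrophilic ring end, and that the terminal carbon C7 would be the better nucleophilic site. The forecaster concluded that C9-C7 would change before C5-C8, with both still in the same step. The forecaster expected a central transition state. It thought that the alkyne would be a sluggish partner, and that the ester group would lower the barrier somewhat.

Now follow the path itself. What follows is electronic energy at B3LYP-D3(BJ)/def2-SVP in the gas phase wherever nothing else is named, with each barrier counted from the complex of the two partners. Bond orders are Wiberg bond orders in the IAO basis.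

Keep your eye on C5-C8 and C9-C7. 24% into the stretch of the path in which the bonds change, the electronic energy at B3LYP-D3(BJ)/def2-SVP in the gas phase stands at 21.7 kcal/mol above the complex of the two partners; C5-C8 is 2.44 Å long (bond order 0.14), C9-C7 is 2.37 Å long (0.16).

Where does the transition state lie? The transition state comes at 42% of the stretch of the path in which the bonds change. As for the character of that saddle point, the blind forecast that the transition state would be central does not hold: the two forming bonds have made 34% of their change in bond order at the transition state, on average: by that measure (under 40% early, over 60% late) it is early; where it lies on the way, in per cent of the stretch, is another measure.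

Now the height of the climb. The calculation finds a 26.7 kcal/mol barrier in electronic energy above the complex of the two partners at ωB97M-V/def2-TZVP//B3LYP-D3(BJ)/def2-SVP in the gas phase. Next to it stands a 25.4 kcal/mol barrier in electronic energy above the complex of the two partners at B3LYP-D3(BJ)/def2-SVP in the gas phase. The blind forecast of 24.0 kcal/mol for the barrier in electronic energy above the complex of the two partners at B3LYP-D3(BJ)/def2-SVP in the gas phase was 1.4 kcal/mol too low, which counts as a hit.

Do C5-C8 and C9-C7 change together or one after the other? C5-C8 reaches half of its change at 54% of the stretch of the path in which the bonds change, and C9-C7 reaches half of its change at 51% of that stretch. Concerning the sequence, the blind forecast that C9-C7 would change before C5-C8 along the path stays open: the calculation does not settle it. The forecast that the path would run in one stage holds: the path runs in one stage.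

Then look once more at C5-C8 and C9-C7, now on the far side of the saddle point. 96% into the stretch of the path in which the bonds change, the electronic energy at B3LYP-D3(BJ)/def2-SVP in the gas phase stands at 14.5 kcal/mol below the complex of the two partners; C5-C8 is 1.66 Å long (bond order 0.89), C9-C7 is 1.62 Å long (0.92).

The point at 96% of that stretch is not the path's end: its energy stands 13.8 kcal/mol above the minimum at the product end of the path. The step has a reaction energy in electronic energy between the minima at the two ends of the path at B3LYP-D3(BJ)/def2-SVP in the gas phase that comes to -28.3 kcal/mol.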